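`CC[C@@H:8]1O[CH2:4][CH:5]=[CH:1]1`

A: The bonds H8-C8 and C4-H4 break, and H8-H4 forms. In the ring, C8-C1 rises to a double bond, C5-C4 rises to a double bond, and C1-C5 drops to a single bond. The reactant is `CC[C@@H:8]1O[CH2:4][CH:5]=[CH:1]1`, and the products are `CCc1ccco1` and dihydrogen.

B: Where do the two hydrogens sit in the drawn reactant?

A: H8 stands on C8 and H4 on C4, and both carbons are bonded to the ring oxygen. C8 also bears the ethyl group.

B: Then name the step.

A: The step drawn here, read from left to right, is a loss of dihydrogen from a five-membered ring (a 1,4-elimination across the ring).

B: What is open? How high is the saddle point, and does that height come as one number or as several?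

A: Let us fix the convention. What follows is electronic energy at ωB97M-V/def2-TZVP on geometries from B3LYP-D3(BJ)/def2-SVP in the gas phase wherever nothing else is named, with each barrier counted from the reactant at its lowest located minimum.

B: And the height on that footing?

A: For this step the calculation finds a barrier in electronic energy above the reactant at its lowest located minimum at ωB97M-V/def2-TZVP//B3LYP-D3(BJ)/def2-SVP in the gas phase that comes to 53.0 kcal/mol.

B: That is bare electronic energy. What happens once zero-point energy enters?

A: Going from electronic energy to electronic energy with zero-point energy at B3LYP-D3(BJ)/def2-SVP in the gas phase lowers the barrier, counted from the reactant at its lowest located minimum, by 4.7 kcal/mol. On the full footing, the step has a barrier in electronic energy with zero-point energy above the reactant at its lowest located minimum at ωB97M-V/def2-TZVP//B3LYP-D3(BJ)/def2-SVP in the gas phase that comes to 48.3 kcal/mol.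

B: Which quantity comes next, and what is it for a saddle point?

A: The enthalpy of activation is the enthalpy difference between the transition state and the reactant, so it takes in the electronic energy, the zero-point energy and the thermal terms at constant pressure.

B: And its value for this step?

A: Going from electronic energy to enthalpy at B3LYP-D3(BJ)/def2-SVP in the gas phase lowers the barrier, counted from the reactant at its lowest located minimum, by 5.0 kcal/mol. The computed step shows a barrier in enthalpy above the reactant at its lowest located minimum at ωB97M-V/def2-TZVP//B3LYP-D3(BJ)/def2-SVP in the gas phase that comes to 48.0 kcal/mol.

B: Now free energy, with the harmonic treatment.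

A: In that treatment the step faces a barrier in free energy (harmonic, 1 atm) above the reactant at its lowest located minimum at ωB97M-V/def2-TZVP//B3LYP-D3(BJ)/def2-SVP in the gas phase that comes to 48.7 kcal/mol.

B: How does the treatment of low modes enter?

A: With the low modes after Grimme, the step faces a barrier in free energy (low modes after Grimme, 1 atm) above the reactant at its lowest located minimum at ωB97M-V/def2-TZVP//B3LYP-D3(BJ)/def2-SVP in the gas phase that comes to 48.7 kcal/mol.

B: And the other standard state?

A: For the harmonic treatment, the step has a barrier in free energy (harmonic, 1 M) above the reactant at its lowest located minimum at ωB97M-V/def2-TZVP//B3LYP-D3(BJ)/def2-SVP in the gas phase that comes to 48.7 kcal/mol. With the low modes after Grimme, it has a barrier in free energy (low modes after Grimme, 1 M) above the reactant at its lowest located minimum at ωB97M-V/def2-TZVP//B3LYP-D3(BJ)/def2-SVP in the gas phase that comes to 48.7 kcal/mol.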